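`COC/[N:2]=[C:9](\C)[O:4][C:8](C)=O>>COC[N:2]([C:9](C)=[O:4])[C:8](C)=O`

`CC/[N:2]=[C:9](\C)[O:4][C:8](C)=O>>CC[N:2]([C:9](C)=[O:4])[C:8](C)=O`

Read from left to right, both reactions drawn here are of one class: each is a Mumm rearrangement.

In the methoxymethyl member and the ethyl member alike, the reacting core is one chain of four atoms: C8, O4, C9 and N2. Each reactant is an acyclic isoimide. C9 carries a methyl group, is double-bonded to the imine nitrogen N2 and is single-bonded to O4; O4 in turn is bonded to C8, the carbonyl carbon of an acetyl group. That acetyl group passes from oxygen to nitrogen: the N2-C8 bond forms and the O4-C8 bond breaks. Within the chain, C9-O4 rises to a double bond, and C9-N2 drops to a single bond. The one group that differs stands on N2, an atom that gains a bond in the reaction. Each of the two groups is joined to N2 through a methylene carbon, and they differ at the next position: that carbon bears a methoxy oxygen in the methoxymethyl member and a methyl carbon in the ethyl member. Neither group contains a bond that forms or breaks. Each product is an imide: N2 bears two acetyl groups, one containing C8 and one containing C9 and O4, along with its original group.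

Every barrier below is an electronic energy at B3LYP-D3(BJ)/def2-SVP; one set of geometries, from the gas phase, serves both media; no lower barrier is named where the two lie within 1.0 kcal/mol; the two barriers have one kind of zero: the reactant at its lowest located minimum.

In the gas phase the barrier is 16.4 kcal/mol for the methoxymethyl member and 18.1 kcal/mol for the ethyl member; between the two lies a gap of 1.7 kcal/mol, the methoxymethyl member being the lower.

The barriers in a conductor-like polarizable continuum model of acetonitrile are 16.1 kcal/mol for the methoxymethyl member and 16.9 kcal/mol for the ethyl member: 0.8 kcal/mol apart, and so too close to call.

Going from the gas phase to the conductor-like model of acetonitrile, the barrier of the methoxymethyl member moves by -0.3 kcal/mol, that of the ethyl member by -1.2 kcal/mol; the gap between the two, counted as the ethyl member's barrier less the methoxymethyl member's, changes from +1.7 kcal/mol to +0.8 kcal/mol, by 0.9 kcal/mol.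

Taking the counted pairs of the class together, 136 pairs of 109 reactions, barriers move by 0.7 kcal/mol in the median, gaps by 0.5 kcal/mol, each taken without its sign; in eight of ten pairs the gap moves by 1.0 kcal/mol at most; where the gap is called in the gas phase, in 70 pairs, the order holds in the conductor-like model of acetonitrile in 51, turns in none and is too close to call in 19; the count holds this pair too.

With a further pair of the class in view, the gap in the gas phase stands for the gap in the conductor-like model of acetonitrile, give or take 1.0 kcal/mol in eight cases of ten; the barriers themselves move somewhat further: 0.7 kcal/mol in the median against 0.5 kcal/mol, less than twice as far; how true the continuum model is lies outside these numbers.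

With 0.9 kcal/mol, the move of this pair's gap lies within the 1.0 kcal/mol that eight of ten keep; and the order that is called in the gas phase cannot be called in the conductor-like model of acetonitrile.

How often such an estimate holds was counted on some computed cases of the class; for further cases it may hold less often.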